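`[Pd+:6]<-1<-2(<-[CH2:1]=[CH:5]1C#N)(<-[P:3](c1c([P:4]2(C)C)cccc1)(C)C)[c:2]1nc(N)nc2c1ncn2/C=C1\CC1(CO)CO>>[Pd+:6]<-1<-23(<-[P:3](C)(C)c4ccccc4[P:4]1(C)C)<-[c:2]1(nc(nc4[c]21ncn4/C=C1/C(C1)(CO)CO)N)[CH2:1][C@H:5]3C#N`

Start at the far end of the drawing, at the cyclopropane ring, where one ring carbon carries two hydroxymethyl groups. Another ring carbon is double-bonded to a carbon that sits on a ring nitrogen of a purine, and that purine also carries an amino group. Walk on through the purine and you reach C2, the ring carbon bonded to Pd6. Both energies and geometries were taken from OrbMol v2, a neural network potential. What else sits on the metal? The ligands on Pd6 at the start include bis(dimethylphosphino)benzene. P3 and P4 each carry two methyl groups, and they sit on neighbouring carbons of the benzene ring. Acrylonitrile sits there too, held side-on through C1-C5, with its cyano group on C5. How are these arranged? On Pd6, C2 lies opposite P3 at the start and C5 opposite P4 at the end, and no rearranged form was examined. The alkene starts in the plane of the other ligands, so no turn from an upright form is in the barrier. The complex holds a single positive charge, with no counterion. What does the step do? What happens here is the shift of an aryl carbon from cationic palladium to a bound alkene. In the drawing C2-C1 forms while Pd6-C1 breaks, Pd6-C2 loosens, C5-C1 drops to a single bond and Pd6-C5 becomes a σ bond. Only this one step of the cycle was calculated. At the end the ring that moved is held side-on by Pd6, through C2 and a neighbouring carbon, drawn as two arrows.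

The forecaster saw the drawing, the kind of step, the method and a note on the starting form, and no number. The forecaster took the metal to be cationic and held by a strongly donating chelate with a small bite, so the alkene looked activated yet loosely held, and the aryl carbon, opposite a phosphorus, looked labile. The cyano group was taken to polarise the alkene and make C1, the unsubstituted end, the electrophilic carbon, so the purine ring was pictured attacking there while the metal kept C5, where the nitrile stabilises carbanion character. The purine carbon seemed electron-poor and a reluctant migrating group, but its ring was thought able to turn perpendicular to the coordination plane and use its π system at the saddle point, which kept the barrier from climbing far. It judged that this placed the barrier on the usual scale for cationic insertions from a π-complex, adjusted a little upward for the poor migrating group. The forecaster reasoned that the exchange of a carbon-carbon π bond for a σ bond, with the vacant site partly refilled by side-on contact from the ipso carbon and its neighbour, made the step clearly downhill, though held back by a chelated product that stayed strained and short of electrons. The saddle point was pictured as the ordinary cyclic kind, with the metal-aryl bond stretched only a little.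

What did the calculation find? C2-C1 is 2.61 Å in the reactant form, 1.99 Å in the transition structure and 1.50 Å in the product form. On C2-C1 in the transition structure the forecaster named 2.02 Å, which is 0.03 Å too long. Pd6-C2 is 2.06 Å in the reactant form and 2.14 Å at the saddle point. For Pd6-C2 at the transition state the forecast came to 2.12 Å, 0.02 Å too short. Pd6-C1 is 2.33 Å in the reactant form, 2.28 Å at the saddle and 2.82 Å in the product form. Pd6-C5 is 2.11 Å both at the transition state and in the product form. At the saddle point C5-C1 stands at 1.44 Å; it is 1.36 Å in the reactant form and 1.54 Å in the product form. In the reactant form Pd6-P3 is 2.36 Å, at the saddle point 2.28 Å, in the product form 2.24 Å. Pd6-P4 comes to 2.30 Å in the transition structure, against 2.27 Å in the reactant form and 2.34 Å in the product form. The angle C2-Pd6-C5 is 107° in the reactant form and 90° at the saddle point.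

And the energies? OrbMol v2 was fitted to ωB97M-V/def2-TZVPD; a small network trained at this level on similar steps corrected the electronic energies. What do you read from them? Gas-phase electronic energy is meant, measured from the starting form. This step has a 9.8 kcal/mol barrier. The barrier is that of one initial conformer. For the barrier the guess stood at 17.0 kcal/mol, 7.2 kcal/mol too high. The second minimum sits 18.6 kcal/mol below the first, which leaves 28.4 kcal/mol for the reverse step. The guess of -13.0 kcal/mol for the end minus the start lay 5.6 kcal/mol too high.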